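`COc1cccc([S@@:9](=[O:6])[S:2][CH:7](C)C)c1`

Let us start with what sits on the board. S9 carries the methoxyphenyl ring, a doubly bonded oxygen O6 and a second sulfur, S2. S2 is joined to C7, and C7 bears two methyl groups and a single hydrogen, H7. We write the whole step out: `COc1cccc([S@@:9](=[O:6])[S:2][CH:7](C)C)c1>>COc1cccc([S:9][OH:6])c1.C[C:7](C)=[S:2]`.

The step drawn here, read from left to right, is a syn elimination of a thiosulfinate over five centres, giving a thiocarbonyl compound and a sulfenic acid.

Reading the two sides, we see that the H7-O6 bond forms, the H7-C7 bond breaks and the S2-S9 bond breaks. C7-S2 rises to a double bond, and S9-O6 drops to a single bond. The reacting atoms O6, S9, S2, C7 and H7 form a ring of five atoms at the transition state.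

What should this cost? The forecaster reasoned that the weak sulfur-sulfur bond would hold the barrier down. It thought that the two methyl groups on C7 would stabilise the developing thiocarbonyl carbon. The forecaster argued that the sulfur-sulfur and carbon-hydrogen bonds broken would not be fully repaid by the oxygen-hydrogen bond and the weak thiocarbonyl pi bond formed. From this one would expect a step that ends uphill in electronic energy.

Now we can ask how high the climb is, and we fix our terms for that: energies are given in electronic energy at ωB97M-V/def2-TZVP//B3LYP-D3(BJ)/def2-SVP in the gas phase and a barrier is counted from the reactant at its lowest located minimum, unless something else is named. The calculation gives a 30.5 kcal/mol barrier at ωB97M-V/def2-TZVP//B3LYP-D3(BJ)/def2-SVP in the gas phase, in electronic energy, above the reactant at its lowest located minimum. The blind forecast of 27.0 kcal/mol for the barrier in electronic energy above the reactant at its lowest located minimum at ωB97M-V/def2-TZVP//B3LYP-D3(BJ)/def2-SVP in the gas phase lies 3.5 kcal/mol under the calculated value.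

That is the bare electronic energy, and we can go on from it. Zero-point energy is the vibrational energy that a molecule keeps even in its lowest vibrational state, and each structure on the path has its own. With this term included, we arrive at a 26.5 kcal/mol barrier at ωB97M-V/def2-TZVP//B3LYP-D3(BJ)/def2-SVP in the gas phase, in electronic energy with zero-point energy, above the reactant at its lowest located minimum. Enthalpy comes next, with a 26.4 kcal/mol barrier at ωB97M-V/def2-TZVP//B3LYP-D3(BJ)/def2-SVP in the gas phase, in enthalpy, above the reactant at its lowest located minimum. For free energy we start from the harmonic treatment and write down a 26.5 kcal/mol barrier at ωB97M-V/def2-TZVP//B3LYP-D3(BJ)/def2-SVP in the gas phase, in free energy (harmonic, 1 atm), above the reactant at its lowest located minimum. A different handling of the low modes brings a 26.5 kcal/mol barrier at ωB97M-V/def2-TZVP//B3LYP-D3(BJ)/def2-SVP in the gas phase, in free energy (low modes after Grimme, 1 atm), above the reactant at its lowest located minimum. With the standard state changed as well, we reach a 26.5 kcal/mol barrier at ωB97M-V/def2-TZVP//B3LYP-D3(BJ)/def2-SVP in the gas phase, in free energy (low modes after Grimme, 1 M), above the reactant at its lowest located minimum.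

Where does the step lead?

The path shows a reaction energy of -1.8 kcal/mol at B3LYP-D3(BJ)/def2-SVP in the gas phase, in electronic energy, between the minima at the two ends of the path. It also shows a reaction energy of 7.4 kcal/mol at ωB97M-V/def2-TZVP//B3LYP-D3(BJ)/def2-SVP in the gas phase, in electronic energy, between the minima at the two ends of the path. The two sides have a reaction energy of 17.3 kcal/mol at ωB97M-V/def2-TZVP//B3LYP-D3(BJ)/def2-SVP in the gas phase, in electronic energy, between the separate, relaxed molecules of the two sides. The blind forecast of 10.0 kcal/mol for the reaction energy in electronic energy between the separate, relaxed molecules of the two sides at ωB97M-V/def2-TZVP//B3LYP-D3(BJ)/def2-SVP in the gas phase lies 7.3 kcal/mol under the calculated value.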